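I read the groups off the step as drawn: `CC(=O)/[C:1](C)=[S+:4]/[O-:2].FC(F)(F)[C:6]#[C:3]C(F)(F)F>>CC(=O)[C@@:1]1(C)[S:4][O:2][C:3](C(F)(F)F)=[C:6]1C(F)(F)F`. C1 carries a methyl group and an acetyl group, and a double bond joins it to S4. S4 bears a positive formal charge. O2 sits on S4 and bears a negative formal charge. C3 and C6 are the two ends of a triple bond, and a trifluoromethyl group sits on each. Partner A is `CC(=O)/[C:1](C)=[S+:4]/[O-:2]`, which bears C1, O2 and S4, and partner B is `FC(F)(F)[C:6]#[C:3]C(F)(F)F`, which bears C3 and C6. The step drawn here, read from left to right, is a 1,3-dipolar cycloaddition of a sulfine (a thiocarbonyl oxide) to an alkyne. This sulfine has two forms, and this step starts from the one with the larger group on carbon across from the oxygen; its barrier and reaction energy count from that form alone.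

Now the bonds. Two bonds have to form: C1-C6 and O2-C3. Reading the product, C1-S4 drops to a single bond and C6-C3 drops to a double bond. S4-O2 is drawn single on both sides, and I leave that bond to the computed orders. The ring in the product has five atoms: C1, S4, O2, C3 and C6.

I write down what is open. Does the path pass through an intermediate? How long are the new bonds at the transition state? How far have they come? Which partner gives electrons? How high is the climb, and where does it end?

I take the path itself. The path has a single stage. I go straight to the saddle point, which carries a single imaginary frequency of 363i cm-1. The optimised structure there has 2.41 Å for C1-C6 and 1.97 Å for O2-C3 at the transition state. For scale, the product ring has C1-C6 measuring 1.53 Å at the product end of the path and O2-C3 measuring 1.34 Å.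

Lengths are one measure, and bond order is the next. By bond order is meant the Wiberg bond order in the IAO basis, by charge the IAO charge, at B3LYP-D3(BJ)/def2-SVP. The bond order of C1-C6 at the transition state, 0.25, is smaller than that of O2-C3, 0.37. Among the bonds already present, I note a C1-S4 bond order of 1.35 at the transition state, a C6-C3 bond order of 2.40 and an S4-O2 bond order of 1.15. How far have the two new bonds come? The two forming bonds have made 29% of their change in bond order on average. That places the saddle point on the path: the transition state is early.

Next, the electrons. Which way do they go? Partner A has given up 0.11 e of charge at the transition state, and partner B has taken up 0.11 e of charge at the transition state. On the orbital side, the gap from the HOMO of partner A to the LUMO of partner B at B3LYP-D3(BJ)/def2-SVP, 5.8 eV, is smaller than the gap from the HOMO of partner B to the LUMO of partner A at B3LYP-D3(BJ)/def2-SVP, 6.5 eV.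

I turn to energies. What follows is electronic energy with zero-point energy at ωB97M-V/def2-TZVP on geometries from B3LYP-D3(BJ)/def2-SVP in the gas phase, with each barrier counted from the complex of the two partners, wherever nothing else is named. What does it cost to bend each partner into shape? For partner A the calculation finds an electronic distortion energy of partner A of 12.8 kcal/mol at B3LYP-D3(BJ)/def2-SVP in the gas phase. Partner B needs an electronic distortion energy of partner B of 13.8 kcal/mol at B3LYP-D3(BJ)/def2-SVP in the gas phase. Against those costs stands an electronic interaction energy of -19.4 kcal/mol between the two distorted partners at the transition state at B3LYP-D3(BJ)/def2-SVP in the gas phase.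

Now the climb itself. How high is it? The step needs a 23.1 kcal/mol barrier above the complex of the two partners, in electronic energy with zero-point energy at ωB97M-V/def2-TZVP//B3LYP-D3(BJ)/def2-SVP in the gas phase. Where does it end? The path closes with a -44.0 kcal/mol reaction energy between the minima at the two ends of the path, in electronic energy with zero-point energy at ωB97M-V/def2-TZVP//B3LYP-D3(BJ)/def2-SVP in the gas phase.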